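In `O=[C:8]1[CH:1]=[C:9](C2CC2)[C@@H:3]1F>>O=[C:8]=[CH:1]/[C:9](C1CC1)=[CH:3]\F` one bond has to break, C8-C3, and no bond joins a new pair of atoms. The step drawn here, read from left to right, is an electrocyclic ring opening of a cyclobutenone to a vinylketene. The reactant is a four-membered carbocycle holding a ketone carbonyl group and one carbon-carbon double bond. Its ring runs through C8, C1, C9 and C3, with the oxygen doubly bonded to C8. C3 carries fluorine and one hydrogen and is drawn as a stereocentre, C9 carries a cyclopropyl group, and C1 carries one hydrogen. The product is an open chain with a ketene unit at one end and a fluoroalkene unit at the other. C8-C1 rises to a double bond, C9-C3 rises to a double bond, and C1-C9 drops to a single bond. C8 then bears the oxygen and C1 alone, and the drawing specifies the double-bond geometry at C9-C3. One set of geometries, optimised at B3LYP-D3(BJ)/def2-SVP, serves both levels; the energies are electronic, in the gas phase; by reaction energy is meant the difference between the reactant and the product, each at its lowest located minimum. This step's reaction energy reads -3.4 kcal/mol at M06-2X/def2-TZVP and -0.9 kcal/mol at ωB97M-V/def2-TZVP; the shift is +2.5 kcal/mol. For this class (919 counted steps), the shift has its median at +2.5 kcal/mol; +2.0 kcal/mol to +3.1 kcal/mol holds eight of ten; among those counted, this step lies inside that span. With a further step of this class in hand, add 2.5 kcal/mol to the value at M06-2X/def2-TZVP, and the result estimates its reaction energy at ωB97M-V/def2-TZVP, give or take 0.6 kcal/mol, as far as that span reaches from the median; the margin is on the shift between the two levels alone, not on how accurate either level is. Worked on this step, -3.4 kcal/mol plus 2.5 kcal/mol makes -0.9 kcal/mol: the value at ωB97M-V/def2-TZVP, to the tenth.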